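`CC(C)(C)[N:8]=[N+:5]=[N-:1].c1coc([C:6]#[CH:4])n1>>CC(C)(C)[n:8]1[n:5][n:1][c:6](-c2ncco2)[cH:4]1`

`C[N:8]=[N+:5]=[N-:1].c1coc([C:6]#[CH:4])n1>>C[n:8]1[n:5][n:1][c:6](-c2ncco2)[cH:4]1`

Taken from left to right as drawn, the one reaction is a 1,3-dipolar cycloaddition of an azide to an alkyne and so is the other.

The single change between the two structures is the group on N8: a tert-butyl group in the tert-butyl member, a methyl group in the methyl member. On the left-hand side of each reaction stand two molecules: an organic azide, with the chain N8, N5, N1, and an alkyne whose triple bond joins C4, which bears a hydrogen, to C6, which bears an oxazole ring through the ring carbon between its nitrogen and its oxygen. On the right-hand side stands one molecule, a triazole. In both members it has two bonds that the left-hand side lacks, N8-C4 and N1-C6, and these close the five-membered ring of N8, N5, N1, C6 and C4. No bond is broken outright. C4-C6, a triple bond on the left-hand side, is a ring bond on the right-hand side, and N8-N5 and N5-N1, the double bonds of the azide chain, are ring bonds there as well. The changed group sits directly on N8, an atom whose bonds change, on both sides: on the left-hand side at the end of the azide chain, on the right-hand side on the ring nitrogen that carries the new bond to C4.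

Two reaction energies within 1.0 kcal/mol of each other are too close to call; otherwise the more negative one is named as the lower; what is compared throughout is the electronic reaction energy in the gas phase; a reaction energy is, for both members, the difference between the separate, relaxed molecules of the two sides, left-hand side subtracted from right-hand side; the structures of reactants and products were optimised once, at B3LYP-D3(BJ)/def2-SVP, and both levels use them.

For the reaction energy at M06-2X/def2-TZVP the calculation returns -75.2 kcal/mol for the tert-butyl member and -76.4 kcal/mol for the methyl member: the methyl member is lower in reaction energy by 1.2 kcal/mol.

The tert-butyl member's reaction energy at ωB97M-V/def2-TZVP amounts to -78.4 kcal/mol, the methyl member's to -79.3 kcal/mol; the two differ by 0.9 kcal/mol: too close to call.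

On paper, the methyl member's reaction forwards and the tert-butyl member's backwards add up to an exchange, whose energy is the methyl member's reaction energy less the tert-butyl member's.

The tert-butyl member's reaction energy shifts by -3.2 kcal/mol between M06-2X/def2-TZVP and ωB97M-V/def2-TZVP; the methyl member's shifts by -2.9 kcal/mol; the difference was -1.2 kcal/mol and becomes -0.9 kcal/mol: a change of 0.3 kcal/mol.

For this class the count runs over 420 pairs, which draw on 327 reactions: the median sizes are 3.4 kcal/mol for the shift of a reaction energy and 0.2 kcal/mol for the change of a difference; in eight pairs out of ten the change stays at 0.4 kcal/mol or less; of 291 pairs with a lower member at M06-2X/def2-TZVP, that member is still the lower at ωB97M-V/def2-TZVP in 268, the other one in none, and the call is too close in 23; that count includes this pair.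

For one more pair from the class, no correction is applied: the difference at M06-2X/def2-TZVP is taken over at ωB97M-V/def2-TZVP, and eight times out of ten that misses by 0.4 kcal/mol or less; the ranking is kept in 268 of 291 ranked pairs; the 0.2 kcal/mol of a difference compares with 3.4 kcal/mol for a reaction energy on its own: at least double; the 0.4 kcal/mol reflects how the differences scatter, not how accurate either level is.

Carried over unchanged, this pair's difference would be off by 0.3 kcal/mol, within the 0.4 kcal/mol allowed; at M06-2X/def2-TZVP the lower reaction energy belongs to the methyl member; at ωB97M-V/def2-TZVP the call is too close.

How often such an estimate holds was counted on some computed cases of the class; for further cases it may hold less often.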